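Begin with what the forecaster could see: the structures, the bonds that change, the level, the medium and what was asked. It could see no number of the calculation. Here is what it read, the reaction as drawn: `C[C:8](C)=[S+:9][O-:2].COC(=O)[C:6](OC(C)=O)=[CH2:5]>>COC(=O)[C@@:6]1(OC(C)=O)[O:2][S:9][C:8](C)(C)[CH2:5]1`. The step drawn here, read from left to right, is a 1,3-dipolar cycloaddition of a sulfine (a thiocarbonyl oxide) to an alkene. Partner A is `C[C:8](C)=[S+:9][O-:2]`, which bears O2, C8 and S9, and partner B is `[CH2:5]=[C:6](OC(C)=O)C(=O)OC`, which bears C5 and C6.

What can you read off those structures? In partner A, C8 carries two methyl groups and is double-bonded to S9. That sulfur bears a positive formal charge, and O2 bears the negative one. In partner B, C5 is a bare methylene end, while C6 carries both the ester group and the acetoxy group. Which bonds must form? Two bonds form, C8-C5 and O2-C6. The product holds a ring of five atoms, running from O2 through S9, C8, C5 and C6 and back to O2. What becomes of the double bonds? C5-C6 drops to a single bond, and C8-S9 drops to a single bond.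

Now, what would somebody make of this with no computer at hand? The forecaster reasoned that sulfines are moderate dipoles. The forecaster judged the height of the barrier from that. Next, the forecaster reasoned that C8 would attack the methylene end at C5, and that O2 would be the less reactive terminus. It expected the carbon-carbon bond to be more advanced than the oxygen-carbon bond. It guessed a distance for each of the two forming bonds, with C8-C5 the shorter. The forecaster concluded from those distances that the transition state would be central.

So how high is the climb? What follows is free energy (low modes after Grimme, 1 M) at ωB97M-V/def2-TZVP on geometries from B3LYP-D3(BJ)/def2-SVP in the gas phase wherever nothing else is named, with each barrier counted from the complex of the two partners. What does it cost to bend the two partners, and what do they get back on meeting? The 21.2 kcal/mol of electronic energy to distort partner A, the 11.1 kcal/mol of electronic energy to distort partner B and the electronic interaction energy of -24.6 kcal/mol between them add up to the barrier of 7.7 kcal/mol in electronic energy above the separated molecules at B3LYP-D3(BJ)/def2-SVP in the gas phase. Now for the climb from the complex, where the calculation gives a 30.4 kcal/mol barrier in free energy (low modes after Grimme, 1 M) above the complex of the two partners at ωB97M-V/def2-TZVP//B3LYP-D3(BJ)/def2-SVP in the gas phase. The blind forecast of 22.0 kcal/mol for the barrier in free energy (low modes after Grimme, 1 M) above the complex of the two partners at ωB97M-V/def2-TZVP//B3LYP-D3(BJ)/def2-SVP in the gas phase was 8.4 kcal/mol too low.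

Which pairing of frontier orbitals lies closer? The gap from the HOMO of partner A to the LUMO of partner B at B3LYP-D3(BJ)/def2-SVP, 5.0 eV, is smaller than the gap from the HOMO of partner B to the LUMO of partner A at B3LYP-D3(BJ)/def2-SVP, 5.7 eV.

Where does the saddle point sit on the path? You find there a single imaginary frequency of 407i cm-1. C8-C5 makes up 85% of the stretching of the two forming bonds in the imaginary mode, and O2-C6 makes up 15% of the stretching of the two forming bonds in the imaginary mode. Which distance comes next? The optimised structures give C8-C5 measuring 1.54 Å at the product end of the path and C8-C5 measuring 2.04 Å at the transition state. The forecast of 2.20 Å for C8-C5 was 0.16 Å too long. Turn now to the oxygen end, where the optimised structures have O2-C6 measuring 1.40 Å at the product end of the path and O2-C6 measuring 2.44 Å at the transition state. The forecast of 2.52 Å for O2-C6 was 0.08 Å too long, which counts as a hit.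

How far has each bond come? Charges are IAO charges and bond orders are Wiberg bond orders in the IAO basis, at B3LYP-D3(BJ)/def2-SVP. For the two new bonds, the computed structure has C8-C5 with a bond order of 0.49 at the transition state and O2-C6 with a bond order of 0.20. The three remaining bonds on the list appear as C8-S9 with a bond order of 1.19, C5-C6 with a bond order of 1.40 and S9-O2 with a bond order of 1.16. C8-C5 has covered 50% of the way to its product bond order, and O2-C6 has covered 20% of the way to its product bond order. As for the sequence, along the path C8-C5 changes before O2-C6. The path has a single stage. The two forming bonds have made 35% of their change in bond order on average at the transition state. The blind forecast that the transition state would be central does not hold: this is an early transition state. The path computed for this step runs through the exo saddle point.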